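Read from the labelled reaction `C[N-:9][N+:1]#[C:3]c1ccc(F)cc1.C[N:8]=[CH2:2]>>C[N:9]1[N:1]=[C:3](c2ccc(F)cc2)[N:8](C)[CH2:2]1`, the bonds to be made are C3-N8 and N9-C2, and none has to be broken outright. The step drawn here, read from left to right, is a 1,3-dipolar cycloaddition of a nitrile imine to an imine. The left side holds two molecules. In the nitrile imine, N9 bears a methyl group and the negative formal charge, N1 bears the positive formal charge, and C3, triply bonded to N1, carries a para-fluorophenyl ring. The imine has a methyl group on N8 and a methylene end at C2, and a double bond joins those two atoms. The right side holds one molecule, a neutral five-membered ring of three nitrogen atoms and two carbon atoms. The new bond C3-N8 joins the aryl-bearing carbon of the nitrile imine to the nitrogen of the imine, and the new bond N9-C2 joins the methylated nitrogen of the nitrile imine to the methylene carbon. C3-N1, drawn triple on the left, is drawn double on the right. N8-C2 drops to a single bond. The formal charges on N9 and N1 are absent from the product as drawn. Geometries, harmonic frequencies and energies are all computed at B3LYP-D3(BJ)/def2-SVP in the gas phase; the class is one in which two molecules become one; both reaction energies are differences between the separate, relaxed molecules of the two sides, product side less reactant side. The correction of this step is +5.3 kcal/mol: its reaction energy is -62.1 kcal/mol in electronic energy and -56.8 kcal/mol with zero-point energy. Zero-point energy is what vibrations hold even at absolute zero; one molecule made from two has more vibrations than the two had together. Class aside, over 22,029 computed steps in which two molecules become one, none larger than 28 non-hydrogen atoms, +4.5 kcal/mol is the median correction, and from +3.4 kcal/mol to +5.6 kcal/mol lie four in five; so a step of no known class is estimated by its electronic reaction energy plus 4.5 kcal/mol, with 1.1 kcal/mol as the margin. That count is mostly of cycloadditions, though, and a whole class of any kind can lie outside its margin. The 49 steps counted for this class have their median correction at +5.3 kcal/mol, and four in five of the corrections lie between +4.6 kcal/mol and +6.3 kcal/mol; the step told here stands inside that range. Knowing the class sharpens the estimate: add 5.3 kcal/mol to the electronic reaction energy of a further step to reach the one with zero-point energy, margin 1.0 kcal/mol (how far that range reaches from its median); such a margin covers the correction alone and says nothing of how accurate either reaction energy is. Here the rule by the count of molecules yields -57.6 kcal/mol and the calculation -56.8 kcal/mol: a gap of 0.8 kcal/mol, inside that rule's margin of 1.1 kcal/mol. With the class's median, -62.1 kcal/mol plus 5.3 kcal/mol, the estimate for this step, -56.8 kcal/mol, meets the computed value to the tenth; the nearer estimate is the class's.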